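The first reaction is drawn as `C/[N:8]=[C:13](\C)[CH:4]=[CH2:10].[H][H]>>C[NH:8][C:13]1(C)[CH2:10][CH2:4]1`, and the second reaction as `C=[C:9]=[CH2:3].N=[C:12]=[O:2]>>[H]/N=[C:12]1/[O:2][C:9](=C)[CH2:3]1`. Neither is a transformation I run every week, and both repay a careful read of the atoms, label by label.

Take the first reaction and what goes in. The organic reactant is `C/[N:8]=[C:13](\C)[CH:4]=[CH2:10]`, an imine with a vinyl group on its carbon. Reading along the chain, a methyl group sits on N8, and N8 is double-bonded to C13. C13 carries a methyl group of its own and is also joined to C4. C4 is double-bonded to the end carbon C10. That gives a carbon-nitrogen double bond and a carbon-carbon double bond, linked through one single bond. The hydrogen comes in as plain `[H][H]`, with its atoms named Ha and Hb.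

Where do those two hydrogen atoms go? Ha-Hb breaks. N8-Ha forms on the nitrogen, and C4-Hb forms on the inner carbon of the vinyl group. N8 and C4 are not neighbours: C13 stands between them. The end carbon C10 picks up no hydrogen from the reactant. It makes a carbon-carbon link instead: C13-C10 forms, and that closes a ring of three carbons, C13, C10 and C4. C13-N8 drops to a single bond, and C4-C10 drops to a single bond. Three bonds form and one breaks. At the transition state the reacting atoms form a ring of six atoms. The product is `C[NH:8][C:13]1(C)[CH2:10][CH2:4]1`, a cyclopropane with a methyl group and an amine on the same ring carbon, C13. The nitrogen N8 now holds its methyl group, the ring carbon and Ha. Both methyl groups ride along unchanged, and the imine and the vinyl group are gone.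

The level is ωB97M-V/def2-TZVP on geometries from B3LYP-D3(BJ)/def2-SVP in the gas phase throughout; each barrier is counted from the separated molecules. Temperature 298.15 K; zero-point and thermal terms from a frequency calculation at B3LYP-D3(BJ)/def2-SVP. The first reaction's barrier in kcal/mol: electronic energy 56.5; with zero-point energy 58.6; enthalpy 56.7; free energy (harmonic, 1 atm) 65.6; free energy (low modes after Grimme, 1 M) 63.7.

The second reaction has a different look on the page. One reactant is the allene `C=[C:9]=[CH2:3]`, three carbons in a row, with two double bonds that share the middle carbon C9. C3 is one of its end carbons. The other reactant is isocyanic acid, `N=[C:12]=[O:2]`, where C12 is double-bonded to a nitrogen on one side and to O2 on the other. The nitrogen carries one hydrogen, and that hydrogen stays where it is.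

Two new links join these reactants. C3-C12 forms between the end carbon of the allene and the carbon of the acid. C9-O2 forms between the middle carbon of the allene and the oxygen. C3-C9 drops to a single bond, and C12-O2 drops to a single bond. No bond comes apart in the drawing. At the transition state the reacting atoms form a ring of four atoms. The product `[H]/N=[C:12]1/[O:2][C:9](=C)[CH2:3]1` has a four-membered ring that runs C12, O2, C9, C3 and back to C12. New at the end is that ring, with its oxygen between two carbons. C12 holds its double bond to nitrogen outside the ring, and C9 holds a double bond to a methylene carbon, also outside the ring.

The barrier of the second reaction, kind by kind, in kcal/mol: 52.7 (electronic energy), 53.9 (with zero-point energy), 52.8 (enthalpy), 63.7 (free energy, harmonic, 1 atm), 62.1 (free energy, low modes after Grimme, 1 M).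

From 1 atm to 1 M both free-energy barriers fall by 1.9 kcal/mol at 298.15 K (RT ln 24.46): in each reaction two molecules become one saddle point. Apart from the standard state, the last step moves the first reaction's barrier by 0.0 and the second's by +0.3 kcal/mol: the low modes' treatment after Grimme.

Lay the two drawings next to each other. Both end in a small ring: three carbons in the first reaction, three carbons and an oxygen atom in the second reaction. Both begin with a pair of double bonds in each organic reactant, joined through a single bond in the imine and sharing a carbon in the allene and in the acid. In the first reaction the nitrogen takes part and ends as an amine outside the ring. In the second reaction the nitrogen stays a spectator on its double bond. Three bonds form in the first reaction, and two form in the second reaction. Hydrogen is a reactant in the first drawing, and its atoms end on nitrogen and on carbon. Every hydrogen in the second drawing stays on the atom that brought it.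

Now to the ends of the changing bonds: one or more of the bonds that form or break in the first reaction end at a hydrogen atom, in the second reaction none does; both start from two molecules and end as one; the two are paired because their electronic barriers lie within 5.0 kcal/mol, their heavy atoms within three, they share no molecule and are not of one class. In electronic energy the first reaction's barrier is the higher by 3.8 kcal/mol, in free energy (low modes after Grimme, 1 M) by 1.6 kcal/mol: the gap has shrunk by 2.2 kcal/mol. Zero-point energy changes the first reaction's barrier less the second's by +0.9, the step to enthalpy by -0.8, the step to free energy by -2.0 and the last step by -0.3 kcal/mol; a plus raises the first reaction's barrier against the second's. The largest of the four parts is that of the step to free energy; in 42 of every 100 pairs of this kind (a hydrogen at the changing bonds in one reaction alone; both from two molecules to one) chosen as this one is, computed alike, in which one step leads at all, the same step leads; the step to free energy and zero-point energy pull against each other. Going from enthalpy to free energy (harmonic, 1 atm) moves the second reaction's barrier by +10.9 and the first reaction's by +8.9 kcal/mol: the second reaction's step is the higher by 2.0 kcal/mol. The first reaction: translation +8.3, rotation +0.9, vibrations -0.3 kcal/mol: together the step of +8.9 kcal/mol from enthalpy to free energy (harmonic, 1 atm). The second reaction: translation +10.4, rotation +3.1, vibrations -2.6 kcal/mol: together the step of +10.9 kcal/mol from enthalpy to free energy (harmonic, 1 atm). From the motion of whole molecules (translation and rotation) come 4.3 kcal/mol between the two steps, and 2.3 kcal/mol of that is taken back by the vibrations; the larger of the two differences comes from the motion of whole molecules in 82 of 100 pairs of this kind in which this step leads. In 67 of 100 pairs of this kind the zero-point step is the lower where a hydrogen is among the atoms whose bonds form or break; in this pair it is the other way round; here every pair of the kind is counted, whichever step leads, and only the two zero-point steps are compared.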